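In `COC(=O)[N-:3]/[N+:1](C)=[N:4]/C.Cl[C:7]#[CH:5]>>COC(=O)[N:3]1[N:1](C)[N:4](C)[C:7](Cl)=[CH:5]1` the bonds to be made are N4-C7 and N3-C5. The step drawn here, read from left to right, is a 1,3-dipolar cycloaddition of an azimine to an alkyne. The azimine `C/[N:4]=[N+:1](\C)[N-:3]C(=O)OC` is a chain of three nitrogens with N1 at its centre, formally positive and carrying a methyl group. N3, one end of the chain, is formally negative and carries a methoxycarbonyl group; N4, the other end, carries a methyl group of its own and is joined to N1 by a double bond. The alkyne `[CH:5]#[C:7]Cl` is chloroacetylene: C7 carries the chlorine, C5 the hydrogen, and a triple bond joins them. The new bond N4-C7 links the methyl-bearing end of the chain to the chlorine-bearing carbon, and the new bond N3-C5 links the methoxycarbonyl-bearing end to the hydrogen-bearing carbon. N4-N1 drops to a single bond, and C7-C5 goes from a triple to a double bond. The product `COC(=O)[N:3]1[CH:5]=[C:7](Cl)[N:4](C)[N:1]1C` is a neutral ring of five atoms, with no formal charge on N1 or N3. The geometries are those optimised in the gas phase, and a solvent model enters by single-point energies on them; barriers are heights above the separated molecules; the barriers told here are electronic energies, all at B3LYP-D3(BJ)/def2-SVP. For this step the calculation gives a barrier of 5.6 kcal/mol in the gas phase and of 10.5 kcal/mol in a conductor-like polarizable continuum model of acetonitrile; that makes a shift of +4.9 kcal/mol. With 406 steps of this class counted, the shift of the barrier has +3.6 kcal/mol as its median and +1.4 kcal/mol to +5.9 kcal/mol as the span of eight in ten; this step belongs to those counted and lies within that span. Where a further step of this class comes in, add 3.6 kcal/mol to its barrier in the gas phase to estimate the one in the conductor-like model of acetonitrile; the margin that goes with the estimate is 2.3 kcal/mol, the farthest that the span runs from its median; the margin tells how well the one medium's barrier can stand in for the other's, nothing on the continuum model's accuracy; at 2.3 kcal/mol the margin is over half of the median's 3.6 kcal/mol: the rule says which way the barrier shifts rather than how far. Taking this step as the case, 5.6 kcal/mol plus 3.6 kcal/mol is 9.2 kcal/mol; the calculation in the conductor-like model of acetonitrile gives 10.5 kcal/mol; the two lie 1.3 kcal/mol apart, inside the margin; the barrier in the gas phase, left as it is, lies 4.9 kcal/mol from the value computed in the conductor-like model of acetonitrile.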